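Notes for later, one reaction in five versions. The bromo member as drawn: `Br[C:8]#[N+:3][O-:9].CC[CH:7]=[S:6]>>CC[C@H:7]1[O:9][N:3]=[C:8](Br)[S:6]1`. Bromine sits directly on C8, and C8 is a reacting atom. C8 is bonded to N3, and N3 to O9, with a formal plus charge on N3 and a formal minus charge on O9. The partner `CC[CH:7]=[S:6]` is the same in all five: S6 is doubly bonded to C7, and C7 carries one hydrogen and an ethyl group.

In every member C8-S6 forms and O9-C7 forms, and the reacting atoms make a ring of five atoms, running C8, N3, O9, C7, S6. S6-C7 drops to a single bond, and C8-N3 goes from the triple bond of the drawing to a double bond.

The group on C8 is the one thing that differs between members. Sorting by the atom bonded to C8: a halogen in the bromo member and in the chloro member, `[O-:9][N+:3]#[C:8]Cl`; a carbon in the vinyl member, `C=C[C:8]#[N+:3][O-:9]`, and in the trifluoromethyl member, `[O-:9][N+:3]#[C:8]C(F)(F)F`; and a plain hydrogen in the hydrogen member, `[CH:8]#[N+:3][O-:9]`. The vinyl carbon on C8 is part of a carbon-carbon double bond, and the trifluoromethyl carbon carries three fluorines.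

Open questions: how high is the barrier in each member, and which quantity changes from member to member along with it?

Energies now. Barriers are counted from the separated molecules; unless something else is named they are given in electronic energy, in the gas phase, at ωB97M-V/def2-TZVP//B3LYP-D3(BJ)/def2-SVP. In rising order of the barrier in electronic energy above the separated molecules at ωB97M-V/def2-TZVP//B3LYP-D3(BJ)/def2-SVP in the gas phase: the chloro member, 1.0 kcal/mol; the bromo member, 2.1 kcal/mol, and the vinyl member, 2.4 kcal/mol, about the same; the trifluoromethyl member, 3.7 kcal/mol; the hydrogen member, 4.9 kcal/mol. The series covers a range of 3.9 kcal/mol between the lowest and the highest value of the barrier in electronic energy above the separated molecules at ωB97M-V/def2-TZVP//B3LYP-D3(BJ)/def2-SVP in the gas phase in the series.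

One quantity at a time from here, beginning with the reaction energy. In rising order of the reaction energy in electronic energy between the separate, relaxed molecules of the two sides at ωB97M-V/def2-TZVP//B3LYP-D3(BJ)/def2-SVP in the gas phase: the chloro member, -58.5 kcal/mol; the bromo member, -55.9 kcal/mol; the trifluoromethyl member, -54.4 kcal/mol; the vinyl member, -50.5 kcal/mol; the hydrogen member, -49.1 kcal/mol. Does the reaction energy go along with the barrier here? Among the five members, in eight of the nine pairs that differ in both, the lower barrier in electronic energy above the separated molecules at ωB97M-V/def2-TZVP//B3LYP-D3(BJ)/def2-SVP in the gas phase goes with the lower reaction energy between the separate, relaxed molecules of the two sides, in the other one with the higher.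

Next quantity: the distance between C8, the atom that bears the varied group, and S6. The optimised structures have a C8-S6 distance of 2.53 Å at the transition state of the bromo member, a C8-S6 distance of 2.45 Å at the transition state of the hydrogen member and a C8-S6 distance of 2.48 Å at the transition state of the vinyl member. The two remaining members have a C8-S6 distance of 2.56 Å at the transition state of the chloro member and a C8-S6 distance of 2.43 Å at the transition state of the trifluoromethyl member. Does the C8-S6 distance at the transition state go along with the barrier here? Among the five members, in every pair that differs in both, the lower barrier in electronic energy above the separated molecules at ωB97M-V/def2-TZVP//B3LYP-D3(BJ)/def2-SVP in the gas phase goes with the longer C8-S6 distance at the transition state; in three further pairs the barrier differs though that distance does not.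

The other new bond is O9-C7, and O9 sits two bonds from C8. In rising order of the length of O9-C7 at the transition state: the vinyl member, 2.33 Å; the hydrogen member, 2.39 Å; the bromo member, 2.43 Å; the chloro member, 2.47 Å; the trifluoromethyl member, 2.54 Å. Does the O9-C7 distance at the transition state go along with the barrier here? Among the five members, in five of the nine pairs that differ in both, the lower barrier in electronic energy above the separated molecules at ωB97M-V/def2-TZVP//B3LYP-D3(BJ)/def2-SVP in the gas phase goes with the longer O9-C7 distance at the transition state, in the other four with the shorter: the two do not go one way together.

Bond orders are Wiberg bond orders in the IAO basis, at B3LYP-D3(BJ)/def2-SVP. How far have the two new bonds come at the saddle point, with all five members in view? The transition state is early in all five members. Going through the members, on average the two forming bonds stand at 19% of their change in bond order at the transition state of the bromo member, and on average the two forming bonds stand at 23% of their change in bond order at the transition state of the hydrogen member. Likewise, on average the two forming bonds stand at 24% of their change in bond order at the transition state of the vinyl member, on average the two forming bonds stand at 17% of their change in bond order at the transition state of the chloro member, and on average the two forming bonds stand at 21% of their change in bond order at the transition state of the trifluoromethyl member.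

One more question: how evenly do the two new bonds change within each member? The calculation assigns a synchronicity of 0.93 at the transition state of the bromo member, a synchronicity of 0.89 at the transition state of the hydrogen member and a synchronicity of 0.95 at the transition state of the vinyl member. The remaining two members come with a synchronicity of 0.93 at the transition state of the chloro member and a synchronicity of 0.83 at the transition state of the trifluoromethyl member. One detail to keep: at the transition state of the chloro member, C8-S6 and O9-C7 are about equally far along.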